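`Fc1cc(F)cc([C:4]#[N+:6][S-:8])c1.FC(F)(F)[C:2]#[CH:5]`

C4 carries a difluorophenyl ring, with each fluorine atom meta to the ring carbon bonded to C4. C4 is triply bonded to N6, which bears a formal plus charge, and N6 is bonded to S8, which bears a formal minus charge and has no other neighbour. Those three atoms in a row, C4, N6 and S8, make up the nitrile sulfide. The other reactant is a terminal alkyne: C2 carries the trifluoromethyl group, C5 carries a single hydrogen, and a triple bond joins C2 and C5. Of the reacting atoms, C5 is the one that bears a hydrogen.

Written out, the reaction is `Fc1cc(F)cc([C:4]#[N+:6][S-:8])c1.FC(F)(F)[C:2]#[CH:5]>>Fc1cc(F)cc(-[c:4]2[n:6][s:8][c:2](C(F)(F)F)[cH:5]2)c1`.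

Reading the labels across the arrow gives the connections. C4 ends up bonded to C5, and S8 ends up bonded to C2. So the hydrogen-bearing end of the alkyne meets the carbon that holds the difluorophenyl ring, and the trifluoromethyl end meets sulfur. Nitrogen and sulfur stay bonded to each other. The product is a five-membered ring of three carbons, one nitrogen and one sulfur, with nitrogen and sulfur as neighbours. The difluorophenyl ring stands on the ring carbon next to nitrogen, the trifluoromethyl group stands on the ring carbon next to sulfur, and the ring hydrogen lies on the carbon between them. Two bonds form in the same step, C4-C5 and S8-C2, and the triple bonds drawn at C4-N6 and C5-C2 become bonds of the ring.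

Each number in a solvent rests on single points at the gas-phase geometries, in electronic energy at B3LYP-D3(BJ)/def2-SVP, and is set against the gas phase; the barrier is counted from the complex of the two partners; up to 0.5 kcal/mol counts as about the same. The calculation finds a barrier of 10.3 kcal/mol in the gas phase for this ring-forming step. Acetonitrile raises the barrier by 1.0 kcal/mol in the conductor-like model and raises it by 0.8 kcal/mol in SMD. The trifluoromethyl group stays on C2 from start to finish, and the difluorophenyl ring stays on C4. Toluene raises the barrier by 0.5 kcal/mol in the conductor-like model and raises it by 0.8 kcal/mol in SMD: the first counts as about the same as in the gas phase. S8 has one bond as drawn in the nitrile sulfide and two in the ring. Acetonitrile and toluene leave the barrier about where the other does, 0.5 kcal/mol apart, both in the conductor-like model. Charges are IAO charges. The labelled atoms are, as drawn, C4, N6 and S8 of the nitrile sulfide and C2 and C5 of the alkyne, and at them C4-C5 and S8-C2 form while C4-N6 and C5-C2 become bonds of the ring. At the transition state the labelled atoms bear 0.16 e more charge, signs aside, than at the reactant end of the path. Take 100 steps computed alike whose labelled atoms bear over 0.10 e more charge, signs aside, at the transition state: acetonitrile in the conductor-like model lowers the barrier in 71 of them, leaves it about the same in 20 and raises it in 9; this step is among the 9 with the higher barrier; in SMD acetonitrile raises this step's barrier.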